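Let us put the two reactants side by side on the board: `C/[N:4]=[C:9](\N)[CH:1](O)[C:3]#N` for the amino member and `C/[N:4]=[C:9](\O)[CH:1](O)[C:3]#N` for the hydroxy member. In both, C1 carries a hydroxyl group and the cyano carbon C3, and C1 is bonded to C9. C9 is doubly bonded to N4, and N4 bears a methyl group. The products are `C[N:4]([C:3]#N)/[C:9](N)=[CH:1]/O` and `C[N:4]([C:3]#N)/[C:9](O)=[CH:1]/O`. Comparing reactant and product, N4-C3 forms and C1-C3 breaks. C1-C9 rises to a double bond, and C9-N4 drops to a single bond. The four reacting atoms C1, C3, N4 and C9 make up a ring of four at the saddle point.

What is changed is the group on C9, amino in one case, hydroxy in the other. C9 has the same bonded neighbours in reactant and product. It sits between C1 and N4, the two atoms that exchange the cyano group.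

What would one expect from the drawings alone? The forecaster pictured a saddle point in which the cyano group would carry negative charge, and it reasoned that the three-atom frame would turn positive around C9. The forecaster argued that an amino group should share its lone pair with such a centre more readily than a hydroxy group would. The forecaster thought that the same donation in the reactant should count for less. It therefore expected the amino member to have the lower barrier, with a gap that should reflect the difference in donor strength.

Now we need energies, and we fix the convention: what follows is electronic energy at B3LYP-D3/TZVP in the gas phase wherever nothing else is named, with each barrier counted from the reactant as the data set optimised it on its own. The energies are the RGD1 data set's own, at B3LYP-D3/TZVP; the set assigned each saddle point to its reaction with a trained classifier and reports no path followed from any of them at a DFT level; bond orders and charges are ours, at B3LYP-D3(BJ)/def2-SVP on the data set's geometries.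

On which of the two barriers is which: the blind forecast that the amino member would have the lower barrier does not hold: the barrier in electronic energy at B3LYP-D3/TZVP in the gas phase (above the reactant as the data set optimised it on its own) for the hydroxy member, 56.8 kcal/mol, is lower than that for the amino member, 59.3 kcal/mol. The calculation gives the difference directly: the barrier in electronic energy at B3LYP-D3/TZVP in the gas phase (above the reactant as the data set optimised it on its own) of the hydroxy member lies 2.5 kcal/mol below that of the amino member.

Next we look at each saddle point, and for that: bond orders are Wiberg bond orders in the IAO basis, at B3LYP-D3(BJ)/def2-SVP on the data set's geometries. The bond we ask about at once is N4-C3, the new bond at the nitrogen attached to C9. Here the share of its change in bond order that N4-C3 has made at the transition state of the hydroxy member, 72%, is smaller than that at the transition state of the amino member, 81%. Within each member we set the two bonds against each other: at the transition state of the amino member, C1-C3 is less advanced than N4-C3, and at the transition state of the hydroxy member, N4-C3 is further along than C1-C3. For C1-C3 and the evenness of change, the two members are about the same in the share of its change in bond order that C1-C3 has made and the synchronicity, all at the transition state. Averaged over both bonds, the mean share of their change in bond order that the two forming and breaking bonds have made at the transition state of the amino member, 67%, is larger than that at the transition state of the hydroxy member, 61%. On the position of the saddle point, the transition state is late in both members.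

Then the product side: the reaction energy in electronic energy at B3LYP-D3/TZVP in the gas phase (between the molecules of the two sides, each as the data set optimised it on its own) for the hydroxy member, 8.6 kcal/mol, is lower than that for the amino member, 16.0 kcal/mol.

That leaves the size of the gap between the barriers: the blind forecast of 3.0 kcal/mol for the gap by which the amino member would lie below the other, both barriers taken in electronic energy at B3LYP-D3/TZVP in the gas phase (above the reactant as the data set optimised it on its own), came out 5.5 kcal/mol too large.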